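A: `O=[C:11]1[C@@H]([CH3:7])C[O:4]1>>O=[C:11]1[C@H](C[OH:4])[CH2:7]1` is the first reaction, and `C[CH2:12][N:6]1[CH2:5][C@H:3]1CO>>C[CH2:12][C@H:3](CO)[N:6]=[CH2:5]` is the second reaction. Of the methyl lactone that ends as a hydroxymethyl cyclopropanone and the ethyl aziridine that ends as an open-chain imine, which has the higher free-energy barrier, and how far apart do the two stand?

B: Begin with the lactone ring, at C11.

A: The reactant is a cyclic ester with four ring atoms. Going round the ring one meets the carbonyl carbon C11, then a ring carbon that bears a methyl group and one hydrogen, then a ring methylene, then the ring oxygen O4, which closes back onto C11. The methyl carbon outside the ring is C7, and H7 is one of its three hydrogens. The molecule holds two oxygens, one in the carbonyl group and one in the ring, and it has no hydroxyl group.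

B: O4-C11 links the ring oxygen to the carbonyl carbon.

A: O4-C11 breaks, and the four-membered ring opens at that point. C7-C11 forms, joining the methyl carbon to the carbonyl carbon, so a new ring closes, this one of three atoms: C11, C7 and the carbon that carried the methyl group. C7-H7 breaks and O4-H7 forms, so H7 leaves the methyl carbon and ends on the oxygen. Two bonds form and two break, and all four of them run between these four named atoms.

B: Say what O4 and C7 have become.

A: O4 is now the oxygen of a hydroxyl group, on the methylene that used to stand in the ring, and that methylene hangs from the new ring as a hydroxymethyl group. C7 has gone from a methyl carbon to a ring methylene. C11 keeps its carbonyl oxygen, so the ester has given way to a ketone in a three-membered ring, a cyclopropanone. The ring carbon between C11 and C7 keeps its one hydrogen, and it is a drawn stereocentre on both sides of the arrow.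

B: Now the aziridine, at N6.

A: The aziridine is a ring of three atoms: the nitrogen N6, the ring methylene C5 and the ring carbon C3. C3 bears one hydrogen and a hydroxymethyl group. N6 bears an ethyl group, attached through its methylene carbon C12. The molecule has a hydroxyl group from the start, and it has no carbonyl group.

B: C12-N6 ties the ethyl group to the ring nitrogen.

A: C12-N6 breaks and C12-C3 forms, so the ethyl group moves as a unit from N6 to C3. C5-C3 breaks too, and the ring opens at that point. N6-C5 rises to a double bond. One bond forms, two break and one changes its order, and no bond to hydrogen is among them.

B: Read the product off C3.

A: C3 now carries the ethyl group, the hydroxymethyl group, its one hydrogen and N6, and it remains a drawn stereocentre. N6 is doubly bonded to C5, which stands at the end of the chain as a terminal methylene. The product is an imine with no ring. The hydroxymethyl group comes through untouched, hydroxyl hydrogen included.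

B: Set the two drawings beside each other, rings first.

A: The lactone starts with four ring atoms and ends with three, and the aziridine starts with three and ends with none. The lactone holds six heavy atoms, two of them oxygen; the aziridine holds seven, one nitrogen and one oxygen among them. What moves between atoms in the lactone is a lone hydrogen, and in the aziridine a whole ethyl group. In each reaction the product is an isomer of the reactant, with every atom of the left side on the right side. At the saddle point the calculation has the reacting atoms in a ring of four atoms, in both reactions.

B: Count the bonds to hydrogen in each reactant.

A: The lactone has three on the methyl group, one on the ring carbon and two on the ring methylene. The aziridine has three and two on the ethyl group, two on C5, one on C3, two on the methylene of the hydroxymethyl group and one on its oxygen. Drawn side by side, in the first reaction a hydrogen is among the atoms whose bonds form or break, in the second reaction none is; both start from one molecule and end as one; the two are paired because their electronic barriers lie within 5.0 kcal/mol, their heavy atoms within three, they share no molecule and are not of one class.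

B: Take the lactone with its methyl group and the aziridine with its ethyl group into the calculation.

A: The level is ωB97M-V/def2-TZVP on geometries from B3LYP-D3(BJ)/def2-SVP in the gas phase throughout; each barrier is counted from the minimum at the reactant end of the path. Temperature 298.15 K; zero-point and thermal terms from a frequency calculation at B3LYP-D3(BJ)/def2-SVP. The first reaction's barrier in kcal/mol: electronic energy 93.7; with zero-point energy 88.7; enthalpy 88.7; free energy (harmonic, 1 atm) 88.9; free energy (low modes after Grimme, 1 M) 88.9. From electronic energy to free energy, the second reaction's barrier in kcal/mol reads 93.6 (electronic energy), 91.1 (zero-point energy added), 91.0 (enthalpy), 91.2 (free energy, harmonic, 1 atm), 91.3 (free energy, low modes after Grimme, 1 M).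

B: Each drawing has one molecule to the left of the arrow and one to the right of it.

A: A move of the standard state from 1 atm to 1 M changes neither free-energy barrier: one species goes in and one saddle point comes out in each reaction. What is left of the last step once the standard state is set aside, 0.0 in the first reaction and +0.1 kcal/mol in the second, is the low modes' treatment after Grimme. The two barriers, within 1.0 kcal/mol of each other in electronic energy, lie 2.4 kcal/mol apart in free energy (low modes after Grimme, 1 M), the second reaction's the higher. Step by step, the first reaction's barrier less the second's changes by -2.5 with zero-point energy, by +0.1 on the way to enthalpy, by 0.0 on the way to free energy and by -0.1 kcal/mol in the last step: together -2.5 kcal/mol, from +0.1 kcal/mol in electronic energy to -2.4 kcal/mol in free energy (low modes after Grimme, 1 M); a plus raises the first reaction's barrier against the second's. Of the four steps zero-point energy moves the gap most; among pairs of this kind (a hydrogen at the changing bonds in one reaction alone; both from one molecule to one) drawn as this one is, computed alike, in which one step leads at all, it is that step in 74 of every 100. Zero-point energy shifts the first reaction's barrier by -5.0 and the second reaction's by -2.5 kcal/mol; 2.5 kcal/mol lies between the two steps, and the lower one is the first reaction's.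

B: C7-H7 sits on the methyl group that hangs from the lactone ring.

A: Counted in the calculation, the first reaction has six modes above 2,500 cm-1 in the reactant and five at the saddle point; the second has eleven and eleven; in both the first count equals the number of bonds to hydrogen atoms; in the first reaction one bond to hydrogen breaks, C7-H7, and one such mode is missing at the saddle point; in the second reaction none breaks and none is missing. Sorted into stretches of bonds to hydrogen and everything else, the modes above 2,500 cm-1 move the first reaction's barrier by -4.6 and the second's by -0.2 kcal/mol: the first reaction's part is the lower by 4.4 kcal/mol; all other modes together move the first's by -0.4 and the second's by -2.3 kcal/mol. For the lactone and the aziridine, as in 79 of 100 pairs of this kind, the reaction with a hydrogen among the atoms whose bonds form or break has the lower zero-point step; this share is counted over all pairs of the kind, and asks only which zero-point step is the lower. In the first reaction one stretch of a bond to hydrogen, a mode above 2,500 cm-1, is there in the reactant and not at the saddle point: that of the bond that breaks; its zero-point energy comes off the barrier; of the 4.4 kcal/mol that the modes above 2,500 cm-1 put between the two zero-point steps, all other modes together take back 1.9 kcal/mol.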